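The bonds to make can be read off `CC(=O)O/[CH:5]=[CH:8]\[CH:6]=[CH2:2].FC(F)[CH:4]=[O:1]>>CC(=O)O[C@@H:5]1[CH:8]=[CH:6][CH2:2][O:1][C@H:4]1C(F)F`, the ortho pairing: C5-C4 forms and C2-O1 forms. Nothing comes apart entirely. C4-O1 drops to a single bond, C5-C8 drops to a single bond, C6-C2 drops to a single bond, and C8-C6 rises to a double bond.

Look at the partners. The diene `CC(=O)O/[CH:5]=[CH:8]\[CH:6]=[CH2:2]` has the ester oxygen on C5 and a methylene end at C2. The aldehyde `FC(F)[CH:4]=[O:1]` has the difluoromethyl group on C4, and its oxygen is O1. In the ortho pairing, carbon joins carbon at the two substituted ends, and the aldehyde oxygen goes to the methylene end.

The aldehyde can also add the other way round, as in `CC(=O)O/[CH:5]=[CH:8]\[CH:6]=[CH2:2].FC(F)[CH:4]=[O:1]>>CC(=O)O[C@@H:5]1[CH:8]=[CH:6][CH2:2][C@@H:4](C(F)F)[O:1]1`. There C2-C4 forms and C5-O1 forms, with the methylene end now taken by the aldehyde carbon. In this meta pairing, C5 ends up bearing both the ester oxygen and O1. In the ortho pairing, the ester group and the difluoromethyl group stand on neighbouring ring carbons. Either way the product has a ring of six atoms.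

Each pairing then splits by stereochemistry. The ortho side gives `CC(=O)O[C@@H]1C=CCO[C@H]1C(F)F` by the endo path and `CC(=O)O[C@H]1C=CCO[C@H]1C(F)F` by the exo path. The meta side gives `CC(=O)O[C@@H]1C=CC[C@@H](C(F)F)O1` by the endo path and `CC(=O)O[C@H]1C=CC[C@@H](C(F)F)O1` by the exo path. Within a pairing, the bonds made are identical, and only the stereochemistry differs.

That leaves four paths from one pair of starting materials, and three things to find out. How high is each barrier? Does the choice of ortho or meta matter for it, and does the choice of endo or exo? What goes along with the barrier once the structures at the top are set side by side?

Start with the geometry, where the reacting atoms form a ring of six. On the ortho side, the optimised structures have lengths of 2.01 Å for C5-C4 and 2.07 Å for C2-O1 at the transition state of the endo ortho path, and lengths of 2.09 Å for C5-C4 and 2.03 Å for C2-O1 at the transition state of the exo ortho path. On the meta side the pair to watch is different, and the computed structures have lengths of 2.02 Å for C2-C4 and 2.12 Å for C5-O1 at the transition state of the endo meta path, and lengths of 2.05 Å for C2-C4 and 2.11 Å for C5-O1 at the transition state of the exo meta path.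

Now the heights. What follows is electronic energy at ωB97M-V/def2-TZVP on geometries from B3LYP-D3(BJ)/def2-SVP in the gas phase, with each barrier counted from the separated molecules, wherever nothing else is named. The four paths come out, in rising order of the barrier in electronic energy above the separated molecules at ωB97M-V/def2-TZVP//B3LYP-D3(BJ)/def2-SVP in the gas phase: the exo meta path, 18.7 kcal/mol, and the endo meta path, 19.1 kcal/mol, about the same; the endo ortho path, 23.5 kcal/mol; the exo ortho path, 27.8 kcal/mol. Setting the two meta paths side by side, the barrier in electronic energy above the separated molecules at ωB97M-V/def2-TZVP//B3LYP-D3(BJ)/def2-SVP in the gas phase of the exo meta path and that of the endo meta path lie 0.4 kcal/mol apart, which counts as about the same. The exo meta path and the endo meta path lie too close to name a winner. Against the ortho side, the barrier in electronic energy above the separated molecules at ωB97M-V/def2-TZVP//B3LYP-D3(BJ)/def2-SVP in the gas phase of the exo meta path lies 4.8 kcal/mol below that of the endo ortho path. Likewise, the barrier in electronic energy above the separated molecules at ωB97M-V/def2-TZVP//B3LYP-D3(BJ)/def2-SVP in the gas phase of the exo meta path lies 9.1 kcal/mol below that of the exo ortho path.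

What separates these transition states? A useful place to begin is where each one sits along its path. Charges are IAO charges and bond orders are Wiberg bond orders in the IAO basis, at B3LYP-D3(BJ)/def2-SVP. The transition state of the endo ortho path is central, and the transition state of the exo ortho path is central. The transition state of the endo meta path is early, and the transition state of the exo meta path is early.

On the meta side, which of the two new bonds has come further? At the transition state of the endo meta path, C5-O1 is less advanced than C2-C4, and C2-C4 is further along than C5-O1 at the transition state of the exo meta path.

The ring products come next, and they come out, in rising order of the reaction energy in electronic energy between the separate, relaxed molecules of the two sides at ωB97M-V/def2-TZVP//B3LYP-D3(BJ)/def2-SVP in the gas phase: the endo meta path, -39.1 kcal/mol; the exo meta path, -35.4 kcal/mol; the exo ortho path, -33.1 kcal/mol; the endo ortho path, -31.9 kcal/mol. Does the reaction energy go along with the barrier here?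

Among the four paths, in four of the five pairs that differ in both, the lower barrier in electronic energy above the separated molecules at ωB97M-V/def2-TZVP//B3LYP-D3(BJ)/def2-SVP in the gas phase goes with the lower reaction energy between the separate, relaxed molecules of the two sides, in the other one with the higher.

Turn to the charges at C2 and C5. One endo structure carries -0.13 e on C2 at the transition state of the endo ortho path and 0.04 e on C5. The other carries -0.30 e on C2 at the transition state of the endo meta path and 0.19 e on C5. O1 takes a new bond on all four paths, and its charge comes out, in rising order of the charge on O1 at the transition state: the endo meta path, -0.48 e, and the exo meta path, -0.47 e, about the same; the endo ortho path, -0.44 e, and the exo ortho path, -0.42 e, about the same. Does the charge on O1 at the transition state go along with the barrier?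

Among the four paths, in every pair that differs in both, the lower barrier in electronic energy above the separated molecules at ωB97M-V/def2-TZVP//B3LYP-D3(BJ)/def2-SVP in the gas phase goes with the more negative charge on O1 at the transition state; in one further pair the barrier differs though that charge does not.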